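`C[B:7](C)[C@H:1]1[CH:8]=[CH:2][CH:3]=[C:5]1c1ccncc1>>C[B:7](C)[C@@H:8]1[CH:1]=[C:5](c2ccncc2)[CH:3]=[CH:2]1`

`C[B:7](C)[C@H:1]1[CH:8]=[CH:2][CH:3]=[C:5]1C1CC1>>C[B:7](C)[C@@H:8]1[CH:1]=[C:5](C2CC2)[CH:3]=[CH:2]1`

Read from left to right, both reactions drawn here are of one class: each is a [1,5]-sigmatropic shift of a boryl group around a cyclopentadiene ring.

One group is swapped between the two structures and nothing else: C5 carries a 4-pyridyl group in the 4-pyridyl member and a cyclopropyl group in the cyclopropyl member. Each reactant is a cyclopentadiene with a dimethylboryl group on its one saturated ring carbon. That carbon is C1, it also carries a hydrogen, and the boron is B7. Going round the ring: C1, C8, C2, C3, C5, back to C1. As drawn, C8-C2 and C3-C5 are the ring's double bonds. The bond changes are common to both members. B7-C8 forms and B7-C1 breaks, which puts boron on C8, the other ring neighbour of C1. In the same step C1-C5 rises to a double bond, C8-C2 drops to a single bond, C2-C3 rises to a double bond and C3-C5 drops to a single bond. The changed group sits next to a reacting atom: C5 is bonded directly to C1, the carbon whose bond to boron breaks. Each product is a cyclopentadiene isomeric with its reactant, with C8 as the saturated ring carbon carrying boron and a hydrogen, and with the 4-pyridyl or cyclopropyl group still on C5.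

Gaps of 1.0 kcal/mol or less are left uncalled; the numbers compared are electronic energies at B3LYP-D3(BJ)/def2-SVP; for either member a barrier is the height above the reactant at its lowest located minimum; the geometries come from the gas phase for both media.

The barriers in the gas phase are 5.3 kcal/mol for the 4-pyridyl member and 3.6 kcal/mol for the cyclopropyl member, a gap of 1.7 kcal/mol with the cyclopropyl member as the lower.

The 4-pyridyl member's barrier stands at 5.6 kcal/mol and the cyclopropyl member's at 3.7 kcal/mol in a conductor-like polarizable continuum model of acetonitrile; the gap is 1.9 kcal/mol, and the lower barrier is the cyclopropyl member's.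

The change from the gas phase to the conductor-like model of acetonitrile moves the 4-pyridyl member's barrier by +0.3 kcal/mol and the cyclopropyl member's by +0.1 kcal/mol; the gap, the cyclopropyl member's barrier less the 4-pyridyl member's, goes from -1.7 kcal/mol to -1.9 kcal/mol: a move of 0.2 kcal/mol.

Taking the counted pairs of the class together, 71 pairs of 53 reactions, by size, the median move is 0.1 kcal/mol for a barrier and 0.2 kcal/mol for a gap, and eight gaps of ten move by 0.9 kcal/mol or less; of the 45 pairs whose gap is called in the gas phase, the order in the conductor-like model of acetonitrile is the same in 30, the reverse in none and too close to call in 15; this pair is one of those counted.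

For a further pair of this class, carry the gap over from the gas phase to the conductor-like model of acetonitrile unchanged and allow 0.9 kcal/mol, which covers eight cases of ten; the barriers themselves move no further in this class: 0.1 kcal/mol in the median against 0.2 kcal/mol; what is counted is what the change of medium does to a pair's gap, not the error of the continuum model.

Worked on this pair: a move of 0.2 kcal/mol, within the allowance of 0.9 kcal/mol; the pair's order holds: the cyclopropyl member has the lower barrier in the gas phase and in the conductor-like model of acetonitrile.

How often such an estimate holds was counted on some computed cases of the class; for further cases it may hold less often.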